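`c1ccc([N+:7](=[CH2:5])[O-:9])cc1.FC(F)(F)[CH:6]=[CH2:3]`

Look at the ring of five atoms in which the bonds change: C5, N7, O9, C6 and C3. Here is the step as drawn, and keep it in front of you: `c1ccc([N+:7](=[CH2:5])[O-:9])cc1.FC(F)(F)[CH:6]=[CH2:3]>>FC(F)(F)[C@@H:6]1[O:9][N:7](c2ccccc2)[CH2:5][CH2:3]1`. As drawn, from left to right, this step is a 1,3-dipolar cycloaddition of a nitrone to an alkene.

Let us read the structures together. On the left you have `[CH2:5]=[N+:7]([O-:9])c1ccccc1`. Its methylene end, C5, is double-bonded to N7, and N7 also carries O9 and the phenyl ring. Beside it stands `[CH2:3]=[CH:6]C(F)(F)F`. There C3 is a methylene end, double-bonded to C6, and C6 bears the trifluoromethyl group. Count what each molecule gives to the ring: C5, N7 and O9 from the one, C6 and C3 from the other. Now go to the right side, `FC(F)(F)[C@H:6]1[CH2:3][CH2:5][N:7](c2ccccc2)[O:9]1`. You see that C5 is joined to C3 and that O9 is joined to C6, so a ring closes, and N7 keeps its phenyl ring. Two bonds form, C5-C3 and O9-C6. You can also read off the drawing that C5-N7 drops to a single bond and that C3-C6 drops to a single bond. The transition state on this path is endo.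

Two conventions, and then we walk. Note that what follows is electronic energy at B3LYP-D3(BJ)/def2-SVP in the gas phase, with each barrier counted from the complex of the two partners, wherever nothing else is named. Also, by bond order is meant the Wiberg bond order in the IAO basis, by charge the IAO charge.

You start at the reactant end. Where do C5 and C3 stand, and O9 and C6, on the climb? The point at 25% of the stretch of the path in which the bonds change has an electronic energy at B3LYP-D3(BJ)/def2-SVP in the gas phase of 5.5 kcal/mol above the complex of the two partners, with 2.41 Å for C5-C3 (bond order 0.19), 2.36 Å for O9-C6 (0.15).

Where does the transition state lie? The transition state is reached at 43% of the stretch of the path in which the bonds change. How high is it? The calculation gives a barrier of 7.6 kcal/mol in electronic energy above the complex of the two partners at B3LYP-D3(BJ)/def2-SVP in the gas phase. Beside it stands a barrier of 11.8 kcal/mol in electronic energy above the complex of the two partners at ωB97M-V/def2-TZVP//B3LYP-D3(BJ)/def2-SVP in the gas phase.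

How far have the two forming bonds come at that point? At the transition state the two forming bonds stand, on average, at 33% of their change in bond order; under 40% counts as early and over 60% as late, so it is early; the per cent of the stretch measures something else, the place on the way. Along the path the bonds change in one stage.

Now turn again to C5-C3 and O9-C6, and you have the bonds of the new ring in view. The point at 96% of the stretch of the path in which the bonds change has an electronic energy at B3LYP-D3(BJ)/def2-SVP in the gas phase of 20.9 kcal/mol below the complex of the two partners, with 1.58 Å for C5-C3 (bond order 0.96), 1.63 Å for O9-C6 (0.84). At 96% of that stretch the path is not yet at its end: the energy there lies 10.5 kcal/mol above the minimum at the product end of the path. The path has a reaction energy of -31.4 kcal/mol in electronic energy between the minima at the two ends of the path at B3LYP-D3(BJ)/def2-SVP in the gas phase.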